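Question: which bonds are made and lost in `[CH2:4]=[O+:1][O-:5].C[C:6](C1CC1)=[CH2:8]>>C[C@:6]1(C2CC2)[O:5][O:1][CH2:4][CH2:8]1`, and what stands at the reacting atoms? C6 bears a methyl group and a cyclopropyl group and is double-bonded to C8, a methylene end; C4, the methylene end of the other molecule, is double-bonded to O1, which has the formal positive charge and is joined to O5, which has the formal negative charge. As drawn, from left to right, this step is a 1,3-dipolar cycloaddition of a carbonyl oxide to an alkene. The reactant side holds two molecules: the carbonyl oxide, a chain of one carbon and two oxygens, and the alkene with its cyclopropyl group. The product side holds one molecule, a five-membered ring with two neighbouring oxygens and three carbons. Two bonds form: C4-C8 joins the two methylene carbons, and O5-C6 joins the end oxygen to the substituted alkene carbon. C4-O1 drops to a single bond, and C8-C6 drops to a single bond. The formal charges on O1 and O5 are gone. C6 is a stereocentre in the product as drawn. The energies are electronic, in the gas phase; both levels are run on one set of geometries, from B3LYP-D3(BJ)/def2-SVP; a reaction energy is the difference between the separate, relaxed molecules of the two sides. At B3LYP-D3(BJ)/def2-SVP this step's reaction energy is -70.6 kcal/mol; at B3LYP-D3(BJ)/def2-TZVP it is -62.5 kcal/mol; the shift is +8.1 kcal/mol. For this class (241 counted steps), the shift has its median at +7.1 kcal/mol; +6.5 kcal/mol to +8.1 kcal/mol holds eight of ten; this step, one of those counted, lies at the upper end of that span. As to a further step of the class, add 7.1 kcal/mol to the value at B3LYP-D3(BJ)/def2-SVP, and the result estimates that step's reaction energy at B3LYP-D3(BJ)/def2-TZVP; 1.0 kcal/mol is the margin, that span's farthest reach from its median; the margin tells how well the one level can stand in for the other in this class, not how accurate either is. Worked on this step, -70.6 kcal/mol plus 7.1 kcal/mol makes -63.5 kcal/mol; the calculation at B3LYP-D3(BJ)/def2-TZVP has -62.5 kcal/mol, a gap of 1.0 kcal/mol, inside the margin. For steps of this kind the more reliable ωB97M-V/def2-TZVP puts the reaction energy about 11 kcal/mol lower than B3LYP-D3(BJ)/def2-TZVP does, which would make it about -74 kcal/mol for this step.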